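`C[CH2:4][NH:5][CH2:1][CH2:6]C`

An ethyl group and a propyl group sit on the nitrogen N5 of the secondary amine `C[CH2:6][CH2:1][NH:5][CH2:4]C`, and N5 also bears one hydrogen; the step is drawn as `C[CH2:4][NH:5][CH2:1][CH2:6]C>>C/[CH:4]=[NH+:5]\[CH2-:1].C[CH3:6]`. The steps of one class all share one pattern of changing bonds between the same elements; in this step a carbon-hydrogen bond forms, a carbon-carbon bond breaks, a carbon-hydrogen bond breaks and a carbon-nitrogen single bond becomes a double bond; the members are steps that start from one molecule, taken from two public data sets and computed anew. Membership goes by the changing bonds and by which of them share an atom, not by what else the molecule bears; the largest member has 10 non-hydrogen atoms. The ethyl group joins N5 through C4, a methylene carbon that bears a methyl group and two hydrogens, one of them H4. The propyl group joins N5 through C1, also a methylene carbon, and C1 is bonded to C6, a further methylene carbon that carries the terminal methyl group. The C4-H4 bond breaks and the C1-C6 bond breaks, and a new C6-H4 bond forms between the hydrogen taken from C4 and the carbon cut from C1. At the saddle point, the reacting atoms C4, H4, C6, C1 and N5 form a ring of five atoms. Two molecules result. C6, with its methyl group and the former H4, ends up in ethane, `CC`. The other product, `[CH2-:1]/[NH+:5]=[CH:4]\C`, is an azomethine ylide: the C4-N5 bond rises to a double bond, C4 bears its methyl group and one hydrogen, N5 bears its hydrogen and a formal positive charge, and C1, a methylene end, bears a formal negative charge. In this class one molecule passes through the saddle point; its barriers here are measured from the minimum at the reactant end of the path, at B3LYP-D3(BJ)/def2-SVP, on that level's own geometries and harmonic frequencies, the gas ideal at 1 atm, 298.15 K. A Gibbs free energy of activation adds to the electronic barrier the changes in zero-point energy, thermal enthalpy and, times minus the temperature, entropy. This step's barrier: 79.7 kcal/mol in electronic energy, 73.8 kcal/mol in free energy; the correction is -5.9 kcal/mol. -0.7 kcal/mol is the entropy term by itself: translation and nearly all rotation of the single molecule carry through to the saddle point unchanged. Among 69 steps of this class the correction runs from -7.3 kcal/mol to -4.1 kcal/mol in four cases of five, with -6.3 kcal/mol as its median; the step told here lies inside that range. An estimate for a further step of the class: its electronic barrier with 6.3 kcal/mol taken off, give or take 2.2 kcal/mol; at least four counted steps in five bear that out. What the median correction gives here, 73.4 kcal/mol, misses the computed 73.8 kcal/mol by 0.4 kcal/mol: inside the margin. This step's electronic barrier is better taken from ωB97M-V/def2-TZVP, which on the same geometries gives 87.1 kcal/mol.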